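`FC(F)(F)C[C:2](CC(F)(F)F)=[O+:8][O-:7]`

The bonds to look at are C2-O7 and C2-O8, in this drawing: `FC(F)(F)C[C:2](CC(F)(F)F)=[O+:8][O-:7]>>FC(F)(F)C[C:2]1(CC(F)(F)F)[O:7][O:8]1`. The step drawn here, read from left to right, is a closure of a carbonyl oxide to a dioxirane. The one new bond is C2-O7, and C2-O8 drops to a single bond. No bond breaks as drawn. On the left stands the carbonyl oxide. C2 has three partners: O8, joined to it by the double bond, and two methylene carbons. O8 carries a formal plus charge and is bonded to O7, the end oxygen, which carries a formal minus charge and has no other partner. The two charges cancel, and the molecule as a whole is neutral. Each methylene carbon on C2 carries a trifluoromethyl group, and the two arms are identical as drawn. C2 bears no hydrogen on either side; the four hydrogens of the molecule stand on the methylene carbons. On the right stands the dioxirane, a three-membered ring of one carbon and two oxygens. C2 has four single bonds there, to O7, to O8 and to the two methylene carbons. Neither O7 nor O8 carries a formal charge in this ring. All energies are electronic energies in the gas phase; the two levels differ in how the energy is computed, not in the structures: the geometries are those of B3LYP-D3(BJ)/def2-SVP; by reaction energy is meant the difference between the reactant and the product, each at its lowest located minimum. From B3LYP-D3(BJ)/def2-SVP to B3LYP-D3(BJ)/def2-TZVP this step's reaction energy goes from -21.8 kcal/mol to -20.3 kcal/mol: the reaction energy shifts by +1.5 kcal/mol. In this class, with 32 steps counted, the shift has its median at +2.0 kcal/mol; +1.1 kcal/mol to +2.6 kcal/mol holds eight of ten; this step is among those counted and lies inside that span. Given a further step of the class, its reaction energy at B3LYP-D3(BJ)/def2-SVP plus 2.0 kcal/mol stands for the one at B3LYP-D3(BJ)/def2-TZVP, usually to within 0.9 kcal/mol (how far that span reaches from its median); what the margin covers is the shift's spread among the counted steps, not the error of either level. On this step: -21.8 kcal/mol plus 2.0 kcal/mol gives -19.8 kcal/mol; at B3LYP-D3(BJ)/def2-TZVP the calculation gives -20.3 kcal/mol; the two values lie 0.5 kcal/mol apart, inside the margin; if the 2.0 kcal/mol is left out, the gap comes to 1.5 kcal/mol.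

How often such an estimate holds was counted on some computed cases of the class; for further cases it may hold less often.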